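`[n:7]1[o:5][cH:4][cH:6][c:1]1[CH3:9]`

Two bonds have to break here and one has to be made: N7-O5 breaks, C9-C1 breaks, and C9-N7 forms. The starting material is `Cc1ccon1`, written with atom labels as `[n:7]1[o:5][cH:4][cH:6][c:1]1[CH3:9]`. It is a five-membered ring made of N7, O5, C4, C6 and C1, and the methyl carbon C9 hangs on C1, the ring carbon next to nitrogen. The product is `CN=C=CC=O`, with labels `[N:7](=[C:1]=[CH:6][CH:4]=[O:5])[CH3:9]`, an open chain.

Reading one drawing against the other tells what the step asks for. Once N7-O5 is lost the ring is open, and O5 stays on C4 as the oxygen of an aldehyde group. The methyl group leaves C1 and lands on the neighbouring atom N7, so C9 moves over by one position. C1 is then left with two neighbours, N7 on one side and C6 on the other, and is drawn with a double bond to each. All of this is written as one step, through one saddle point.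

For somebody planning to use this ring opening, two questions remain. How high is the barrier for opening the ring and shifting a methyl group in the same step? And how far does that number depend on the level chosen for the energy, when the structures are left untouched?

A word on conventions comes ahead of the energies: the level is B3LYP-D3(BJ)/def2-SVP in the gas phase and the energies are given in electronic energy, unless something else is named; a barrier is counted from the minimum at the reactant end of the path.

For the barrier itself, keeping the structures of the saddle point and of the minima on both sides as B3LYP-D3(BJ)/def2-SVP gave them, the barrier in electronic energy above the minimum at the reactant end of the path in the gas phase is 60.2 kcal/mol at B3LYP-D3(BJ)/def2-SVP, 58.9 kcal/mol at M06-2X/def2-TZVP and 59.6 kcal/mol at ωB97M-V/def2-TZVP.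

The energy difference between ring and open chain is the other number of interest. The geometry's own level yields a 2.6 kcal/mol reaction energy in electronic energy between the minima at the two ends of the path at B3LYP-D3(BJ)/def2-SVP in the gas phase. Next in the series is a 4.9 kcal/mol reaction energy in electronic energy between the minima at the two ends of the path at M06-2X/def2-TZVP//B3LYP-D3(BJ)/def2-SVP in the gas phase. The third value is a 7.1 kcal/mol reaction energy in electronic energy between the minima at the two ends of the path at ωB97M-V/def2-TZVP//B3LYP-D3(BJ)/def2-SVP in the gas phase.

Now the differences in the barrier, each counted against the level of the geometry. Going from B3LYP-D3(BJ)/def2-SVP to M06-2X/def2-TZVP//B3LYP-D3(BJ)/def2-SVP, in electronic energy in the gas phase, lowers the barrier, counted from the minimum at the reactant end of the path, by 1.3 kcal/mol. Going from B3LYP-D3(BJ)/def2-SVP to ωB97M-V/def2-TZVP//B3LYP-D3(BJ)/def2-SVP, in electronic energy in the gas phase, moves the barrier, counted from the minimum at the reactant end of the path, by 0.6 kcal/mol, which counts as about the same.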